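`COC(=O)[CH:8]=[N+:6]=[N-:5].C[C:1]#[C:4]C1OCCO1`

On one side stands a carbon, C8, that carries a hydrogen and a methyl ester group and is joined to the nitrogen N6. N6 is joined in turn to the terminal nitrogen N5, and the drawing places a plus charge on N6 and a minus charge on N5. On the other side stands an alkyne. Its carbon C1 carries a methyl group, and its carbon C4 carries a dioxolane ring, attached through the ring carbon between the two oxygens. N5 bears no substituent at all, whereas C8 bears the ester group.

Drawn as a whole, the step is `COC(=O)[CH:8]=[N+:6]=[N-:5].C[C:1]#[C:4]C1OCCO1>>COC(=O)[C@H:8]1[N:6]=[N:5][C:1](C)=[C:4]1C1OCCO1`. The step drawn here, read from left to right, is a 1,3-dipolar cycloaddition of a diazo compound to an alkyne.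

Reading across the arrow, C8 ends up bonded to C4 and N5 to C1, so two bonds form. The product holds a ring of five atoms: C8, N6, N5, C1 and C4. C8-N6 drops to a single bond, and C4-C1 is a double bond in the product. The ester group and a hydrogen stay on C8, now a stereocentre, the dioxolane ring stays on C4, and the methyl group stays on C1. What is open is where the transition state lies, how high it stands, and how far the forming bonds have come there.

For the numbers that come now, unless something else is named, an energy here is an electronic energy at B3LYP-D3(BJ)/def2-SVP in the gas phase and a barrier is counted from the complex of the two partners. Likewise, by bond order is meant the Wiberg bond order in the IAO basis.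

The pairs of atoms to look at along the climb are C8 and C4, and N5 and C1. 24% of the way along the stretch of the path in which the bonds change, the electronic energy at B3LYP-D3(BJ)/def2-SVP in the gas phase lies 21.8 kcal/mol above the complex of the two partners; C8-C4 measures 2.33 Å (bond order 0.19), N5-C1 measures 2.37 Å (0.18).

Where along the path does the transition state lie? The transition state lies at 34% of the stretch of the path in which the bonds change.

How high does it stand? The calculation gives a barrier of 23.0 kcal/mol above the complex of the two partners, in electronic energy at B3LYP-D3(BJ)/def2-SVP in the gas phase. Beside it stands a barrier of 24.6 kcal/mol above the complex of the two partners, in electronic energy at ωB97M-V/def2-TZVP//B3LYP-D3(BJ)/def2-SVP in the gas phase.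

How far have the forming bonds C8-C4 and N5-C1 come at that point? Early or late is judged here by the bond orders: on average the two forming bonds have come 28% of their way at the transition state (early under 40%, late over 60%), which makes it early; the place on the way, in per cent of the stretch, is a second measure. Along the path the bonds change in one stage.

The bonds to look at beyond the transition state are again C8-C4 and N5-C1. Next, 98% of the way along the stretch of the path in which the bonds change, the electronic energy at B3LYP-D3(BJ)/def2-SVP in the gas phase lies 24.3 kcal/mol below the complex of the two partners; C8-C4 measures 1.56 Å (bond order 0.95), N5-C1 measures 1.57 Å (0.98).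

At 98% of that stretch the path is not yet at its end: the energy there lies 13.7 kcal/mol above the minimum at the product end of the path. Over the path as a whole, the calculation finds a -38.0 kcal/mol reaction energy between the minima at the two ends of the path, in electronic energy at B3LYP-D3(BJ)/def2-SVP in the gas phase.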